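Start with the drawing and the groups on and next to its reacting atoms: `C=[C:5](C)[C:8](C)=O.[H]/N=[CH:7]\N>>[H]/N=[C:7](\N)[C:8](C)=O.C=[CH:5]C`. In this step, as in every member of its class, a carbon-carbon bond forms, a carbon-hydrogen bond forms, a carbon-carbon bond breaks and a carbon-hydrogen bond breaks; the members are steps that start from two molecules, all from a public data set and recomputed here. In the steps of one class the same bonds change and the same ones share an atom; the members have at most 10 non-hydrogen atoms. What are you looking at on the left? One molecule, `C=[C:5](C)[C:8](C)=O`, is a ketone whose carbonyl carbon is joined to an alkene carbon. C8 is that carbonyl carbon: it bears the oxygen, a methyl group and C5. C5 bears a methyl group and a methylene end, joined to it by the double bond. The other molecule, `[H]/N=[CH:7]\N`, is formamidine: C7 bears H7, an amino group and an imine nitrogen, joined to it by a double bond. Which bonds are lost? C8-C5 breaks, and that parts the carbonyl carbon from the alkene carbon; C7-H7 breaks as well. Which bonds are new? C8-C7 forms and C5-H7 forms. At the saddle point C5, C8, C7 and H7 form a ring of four atoms. What comes out on the right? Two molecules: `[H]/N=[C:7](\N)[C:8](C)=O`, in which C7 now bears the acetyl group through C8 in place of H7, and `C=[CH:5]C`, propene, in which C5 now bears the former H7 in place of that acetyl group. The two barriers told here count from the separated molecules; in this class two molecules meet at the saddle point; all at B3LYP-D3(BJ)/def2-SVP, geometries and harmonic frequencies too, as ideal gases at 298.15 K and 1 atm each. A Gibbs free energy of activation adds to the electronic barrier the changes in zero-point energy, thermal enthalpy and, times minus the temperature, entropy. +10.7 kcal/mol: that is the correction of this step, whose barrier is 72.0 kcal/mol in electronic energy and 82.7 kcal/mol in free energy. By itself the entropy term is +13.4 kcal/mol: two molecules that moved freely are one unit at the saddle point, and that motion is now vibration. Counted over 85 of the class's steps, the correction has a median of +9.8 kcal/mol; the middle four fifths reach from +8.4 kcal/mol to +11.1 kcal/mol; the step told here lies inside that range. Adding 9.8 kcal/mol to the electronic barrier of each of these steps gave the one in free energy to within 1.4 kcal/mol in at least four cases in five: the margin to keep. This step's own sum, 81.8 kcal/mol, misses the computed 82.7 kcal/mol by 0.9 kcal/mol: inside the margin.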